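Let us start with what you can see at the reacting atoms in this drawing: `[CH:3]#[N+:1][O-:6].FC(F)(F)Oc1ccc([C:2]#[N:4])cc1>>FC(F)(F)Oc1ccc(-[c:2]2[o:6][n:1][cH:3][n:4]2)cc1`. On the left, C3 bears one hydrogen, and C2 bears a benzene ring. As drawn, from left to right, this step is a 1,3-dipolar cycloaddition of a nitrile oxide to a nitrile.

Which molecule is which? The nitrile oxide on the left is a chain of three heavy atoms, C3, N1 and O6, and that hydrogen is its only other atom. Its formal charges are plus on N1 and minus on O6. Its partner is the nitrile. Here the cyano group, C2 and N4, stands on the benzene ring, and on the ring carbon opposite stands a trifluoromethoxy group, whose oxygen links the ring to a carbon with three fluorines. N4 has no other neighbour than C2.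

And on the right? You have one molecule, built around a new five-membered ring with two carbons, two nitrogens and one oxygen. Walk round it: C2 to O6, O6 to N1, N1 to C3, C3 to N4, and N4 to C2. The benzene ring hangs on C2.

Which of those links are new? C3-N4 forms and O6-C2 forms, and these are the two new bonds that close the ring. What is gone? C3-N1 and N4-C2 are triple bonds on the left; in the ring each drops to a double bond. The formal charges on N1 and O6 are gone as well, and the product carries none.

The geometries come from B3LYP-D3(BJ)/def2-SVP and stay the same at both levels; the comparison is of electronic energies in the gas phase; a reaction energy is the difference between the separate, relaxed molecules of the two sides. This step's reaction energy reads -57.7 kcal/mol at B3LYP-D3(BJ)/def2-SVP and -60.8 kcal/mol at ωB97M-V/def2-TZVP; that is a shift of -3.1 kcal/mol. In this class, with 66 steps counted, the median shift is -4.7 kcal/mol, with eight of ten between -5.3 kcal/mol and -3.6 kcal/mol; this step is among those counted and lies over that span. As to a further step of the class, the estimate of the reaction energy at ωB97M-V/def2-TZVP is the value at B3LYP-D3(BJ)/def2-SVP less 4.7 kcal/mol; 1.1 kcal/mol is the margin, as far as that span reaches from the median; that margin is on the change of level alone. Applied to this step, the rule turns -57.7 kcal/mol into -62.4 kcal/mol (less 4.7 kcal/mol); the value computed at ωB97M-V/def2-TZVP is -60.8 kcal/mol, 1.6 kcal/mol away, outside the margin.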